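Two bonds have to be made in `CC[C:6]#[N+:7][N-:8]C.C/[CH:2]=[N:1]/C>>CC[C:6]1=[N:7][N:8](C)[C@@H:2](C)[N:1]1C`: C6-N1 and N8-C2. None has to be broken outright. Now look at what else the drawing shows you. N1-C2 drops to a single bond, while C6-N7 is drawn as a triple bond on the left and as a double bond on the right. N7-N8 is drawn as a single bond on both sides.

Take the partners one at a time. In `CC[C:6]#[N+:7][N-:8]C` the chain runs from C6, which carries the ethyl group, through N7 to N8, which carries a methyl group. N7 has the formal positive charge and N8 the formal negative one. In `C/[CH:2]=[N:1]/C` you find C2 with a methyl group and a hydrogen, and N1 with a methyl group of its own.

Now see what joins what. C6, at one end of the chain, bonds to N1, and N8, at the other end, bonds to C2. The product `CC[C:6]1=[N:7][N:8](C)[C@@H:2](C)[N:1]1C` has a five-membered ring and carries no formal charges. Read that ring round and you pass C6, N7, N8, C2 and N1, and are back at C6. C2 now carries four different substituents: hydrogen, its methyl group, N8 and N1.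

As drawn, from left to right, this step is a 1,3-dipolar cycloaddition of a nitrile imine to an imine.

Now walk the path with me. For the energies you need a convention: barriers are counted from the complex of the two partners; unless something else is named they are given in electronic energy, in the gas phase, at B3LYP-D3(BJ)/def2-SVP. For the bonds you need a definition too: by bond order is meant the Wiberg bond order in the IAO basis.

Put your eye on the gap between C6 and N1 and on the gap between N8 and C2. 1% into the stretch of the path in which the bonds change, the electronic energy at B3LYP-D3(BJ)/def2-SVP in the gas phase stands at 5.5 kcal/mol above the complex of the two partners; C6-N1 is 2.49 Å long (bond order 0.07), N8-C2 is 2.77 Å long (0.05).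

Where does the transition state lie? The transition state comes at 21% of the stretch of the path in which the bonds change. How high is it? The calculation gives a barrier in electronic energy above the complex of the two partners at B3LYP-D3(BJ)/def2-SVP in the gas phase that comes to 8.7 kcal/mol. Beside it stands a barrier in electronic energy above the complex of the two partners at ωB97M-V/def2-TZVP//B3LYP-D3(BJ)/def2-SVP in the gas phase that comes to 10.0 kcal/mol. How far have the forming bonds come there? The two forming bonds have made 20% of their change in bond order at the transition state, on average: by that measure (under 40% early, over 60% late) it is early; where it lies on the way, in per cent of the stretch, is another measure.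

Do C6-N1 and N8-C2 change together, or one after the other? Along the path N8-C2 lags behind C6-N1. At what point of the stretch does each one reach the midpoint of its change? C6-N1 reaches half of its change at 31% of the stretch of the path in which the bonds change, and N8-C2 reaches half of its change at 63% of that stretch. The path runs in two stages through a single transition state, with no minimum between them.

Now look once more at C2 and N8, and then at C6 and N1. 76% into the stretch of the path in which the bonds change, the electronic energy at B3LYP-D3(BJ)/def2-SVP in the gas phase stands at 23.9 kcal/mol below the complex of the two partners; C6-N1 is 1.45 Å long (bond order 0.98), N8-C2 is 1.87 Å long (0.69). The point at 76% of that stretch is not the path's end: its energy stands 31.2 kcal/mol above the minimum at the product end of the path. The calculation finds a reaction energy in electronic energy between the minima at the two ends of the path at B3LYP-D3(BJ)/def2-SVP in the gas phase that comes to -55.1 kcal/mol.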